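Trust the drawing only as far as it can be counted. At the reactant end of the path stand two separate molecules, `CC(=O)[N+](=O)[O-]` and `CCC`, and the reaction as drawn is `C[C:1]([N+](=O)[O-])=[O:6].C[CH2:4][CH3:2]>>C[C:1]([N+](=O)[O-])([OH:6])[CH:4](C)[CH3:2]`. C1 carries a methyl group, a nitro group and the doubly bound O6. C4 is the central carbon of the three-carbon chain and holds H4; C2 is an end carbon of that chain and holds H2. Now compare the two sides atom by atom. In `C[CH:4]([CH3:2])[C:1](C)([OH:6])[N+](=O)[O-]` the former H4 sits on C2, the former H2 sits on O6, and C4 is joined to C1. C1 has four neighbours there: its methyl carbon, the nitro nitrogen, O6 and C4. Three bonds must therefore form: C4-C1, C2-H4 and H2-O6. Two must break: C4-H4 and C2-H2. C1-O6 drops to a single bond. The reacting atoms C1, O6, H2, C2, H4 and C4 form a ring of six atoms at the transition state.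

Every number needs its terms stated. Unless something else is named, an energy here is an electronic energy at B3LYP-D3(BJ)/def2-SVP in the gas phase, and a barrier is counted from the complex of the two partners. Likewise, by bond order is meant the Wiberg bond order in the IAO basis.

C4 has to take on C1 and give up H4. Where do C1 and H4 stand relative to C4, and what energy goes with those positions? At 27% of the stretch of the path in which the bonds change the electronic energy at B3LYP-D3(BJ)/def2-SVP in the gas phase is 66.6 kcal/mol above the complex of the two partners, with C2-H4 at 1.69 Å (bond order 0.06), C4-C1 at 2.15 Å (0.20), H2-O6 at 1.63 Å (0.09), C4-H4 at 1.13 Å (0.78), C2-H2 at 1.10 Å (0.85).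

The saddle point is the next claim to test. Where does the transition state lie? The transition state comes at 55% of the stretch of the path in which the bonds change. And what do the bond orders say of that place? The several forming and breaking bonds have made 44% of their change in bond order at the transition state, on average: by that measure (under 40% early, over 60% late) it is central; where it lies on the way, in per cent of the stretch, is another measure. How high is that saddle point? The climb comes out as a barrier in electronic energy above the complex of the two partners at B3LYP-D3(BJ)/def2-SVP in the gas phase that comes to 84.9 kcal/mol. Beside it stands a barrier in electronic energy above the complex of the two partners at ωB97M-V/def2-TZVP//B3LYP-D3(BJ)/def2-SVP in the gas phase that comes to 86.1 kcal/mol. The path runs in one stage.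

The reaction sends each hydrogen to a new atom: H4 to C2, H2 to O6. Each transfer needs checking. Past the saddle point, how do C2-H2 and H2-O6 stand, what of C2-H4 and C4-H4, and at what energy? At 76% of the stretch of the path in which the bonds change the electronic energy at B3LYP-D3(BJ)/def2-SVP in the gas phase is 65.4 kcal/mol above the complex of the two partners, with C2-H4 at 1.16 Å (bond order 0.73), C4-C1 at 1.89 Å (0.74), H2-O6 at 1.09 Å (0.64), C4-H4 at 1.50 Å (0.15), C2-H2 at 1.52 Å (0.21). The point at 76% of that stretch is not the path's end: its energy stands 79.3 kcal/mol above the minimum at the product end of the path. The calculation finds a reaction energy in electronic energy between the minima at the two ends of the path at B3LYP-D3(BJ)/def2-SVP in the gas phase that comes to -13.9 kcal/mol.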